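Start with what is drawn. The diene `Cl[C:3]1=[CH:8]C[CH:7]=[CH:2]1` is a five-membered ring with a chlorine atom on C3, one of the two inner carbons of the diene unit; its ends are C8 and C7, joined through a methylene bridge. The partner `[CH2:5]=[CH:9]C(=O)OC` carries a methyl ester group on C9, while C5 is a plain methylene end. C8-C9 forms and C7-C5 forms, and the reacting atoms make up a ring of six atoms at an endo transition state with the acrylate s-cis. The product `COC(=O)[C@@H:9]1[CH2:5][C@@H:7]2[CH:2]=[C:3](Cl)[C@H:8]1C2` is a bicycle that keeps the chlorine on its one remaining ring alkene, at C3.

From the structures alone, the forecaster reasoned that the ester group would speed up the addition. It thought the chlorine pulls and gives back electrons at once, so that its net effect on the barrier should be slight. The forecaster argued that a cyclic diene already has the shape it needs to react, so the climb was expected to be an easy one. For the reaction energy, the forecaster reasoned that trading two pi bonds for two sigma bonds should release a good deal of energy, and that the bicyclic frame would take only some of it back.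

Before any number, the convention: barriers are counted from the separated molecules; unless something else is named they are given in electronic energy, in the gas phase, at ωB97M-V/def2-TZVP//B3LYP-D3(BJ)/def2-SVP. For this saddle point the calculation finds a barrier of 12.6 kcal/mol in electronic energy above the separated molecules at ωB97M-V/def2-TZVP//B3LYP-D3(BJ)/def2-SVP in the gas phase. The blind forecast of 15.0 kcal/mol for the barrier in electronic energy above the separated molecules at ωB97M-V/def2-TZVP//B3LYP-D3(BJ)/def2-SVP in the gas phase was 2.4 kcal/mol too high. Across the whole step there is a reaction energy in electronic energy between the separate, relaxed molecules of the two sides at ωB97M-V/def2-TZVP//B3LYP-D3(BJ)/def2-SVP in the gas phase that comes to -31.7 kcal/mol. On the reaction energy, the blind forecast of -33.0 kcal/mol for the reaction energy in electronic energy between the separate, relaxed molecules of the two sides at ωB97M-V/def2-TZVP//B3LYP-D3(BJ)/def2-SVP in the gas phase was 1.3 kcal/mol too low, which counts as a hit.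

That same saddle point can be quoted in other kinds of energy. With vibrations included at their lowest level, it becomes a barrier of 14.6 kcal/mol in electronic energy with zero-point energy above the separated molecules at ωB97M-V/def2-TZVP//B3LYP-D3(BJ)/def2-SVP in the gas phase. Next comes a barrier of 13.8 kcal/mol in enthalpy above the separated molecules at ωB97M-V/def2-TZVP//B3LYP-D3(BJ)/def2-SVP in the gas phase. The step to free energy is the one to watch: going from electronic energy to free energy (harmonic, 1 atm) at B3LYP-D3(BJ)/def2-SVP in the gas phase raises the barrier, counted from the separated molecules, by 15.6 kcal/mol. The result is a barrier of 28.2 kcal/mol in free energy (harmonic, 1 atm) above the separated molecules at ωB97M-V/def2-TZVP//B3LYP-D3(BJ)/def2-SVP in the gas phase. Soft vibrations can be handled differently: after Grimme, the entropy of each vibration is placed between that of a harmonic oscillator and that of a free rotor, closer to the rotor the softer the vibration, while zero-point energy and enthalpy stay harmonic. Treated that way, the computed value is a barrier of 28.7 kcal/mol in free energy (low modes after Grimme, 1 atm) above the separated molecules at ωB97M-V/def2-TZVP//B3LYP-D3(BJ)/def2-SVP in the gas phase. Changing the standard state of the harmonic value leaves a barrier of 26.3 kcal/mol in free energy (harmonic, 1 M) above the separated molecules at ωB97M-V/def2-TZVP//B3LYP-D3(BJ)/def2-SVP in the gas phase.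

The other question is where the count starts. The two partners form a complex on their way to the saddle point, and from it the calculation has a barrier of 17.5 kcal/mol in electronic energy above the complex of the two partners at ωB97M-V/def2-TZVP//B3LYP-D3(BJ)/def2-SVP in the gas phase.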